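How high is the barrier for this step on gold? Here is the drawing, start to end:

`[Au+:2]<-1(<-[C:4]2N(C=CN2c2c(cccc2C(C)C)C(C)C)c2c(C(C)C)cccc2C(C)C)<-[C:1](#[C:5]1C)c1cc(ccc1[NH2:3])C(NCc1ccccc1)=O>>[Au:2](<-[C:4]1N(c2c(C(C)C)cccc2C(C)C)C=CN1c1c(C(C)C)cccc1C(C)C)[C:1]1c2cc(ccc2[NH2+:3][C:5]=1C)C(NCc1ccccc1)=O`

What happens here is the closure of a five-membered ring by a neighbouring heteroatom on a gold-bound alkyne. In the starting complex Au2 carries a bis(diisopropylphenyl) imidazolylidene carbene. Au2 also holds the alkyne C1-C5 side-on, with a methyl group on C5 and an aromatic ring on C1. That ring carries the amino nitrogen N3 on the carbon beside the one bonded to C1, and it carries a benzyl amide para to N3. As the drawing has it, C5-N3 forms, and Au2-C5 breaks. In the end structure, C1 stays on Au2 as a vinyl carbon, N3 is an ammonium nitrogen, and the new ring runs through C1, C5, N3 and the aromatic carbons between N3 and C1. Behind both geometries and energies stands OrbMol v2, which is a neural network potential. The whole is a singly charged cation, computed without a counterion.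

The forecaster saw the drawing, the kind of step, the method and a note on the starting form, but no number. It read the metal as pulling electron density from the side-on alkyne, which made C5 the electrophilic end, while the strongly donating carbene kept the cationic gold soft. It judged that the flanking aryl groups mainly shielded the metal and were likely to change the barrier little, though the strong donation favoured the final carbon-bound vinyl form. It reasoned that N3 had to attack through an endo-type ring closure, with its lone pair already partly delocalised into the arene and weakened further by the para amide, and that the nitrogen also had to pyramidalise and turn out of conjugation at a poor approach angle set by the rigid ring. Those costs pointed the forecaster to a moderate barrier, with the methyl group on C5 adding slight hindrance yet helping that carbon carry positive charge. The forecaster judged that in the gas phase nothing was on hand to remove a proton or stabilise the developing ammonium, and that the product kept its charge on a tetrahedral nitrogen in a strained ring, without the aniline conjugation. A new carbon–nitrogen sigma bond and a strong gold–vinyl bond were taken to compensate, leaving the step slightly uphill. From that near-neutral, somewhat uphill profile, it expected a moderately late saddle point, with the metal slipping toward C1 as Au2-C5 stretched.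

Now the calculation. OrbMol v2 was fitted to ωB97M-V/def2-TZVPD, and a small network taught at this level on similar steps corrected its electronic energies. Zero-point energy is left out of the electronic energies. Numbers mean gas-phase electronic energy, measured from the first minimum. The path passes through a saddle point 14.9 kcal/mol above the start. The path was followed from one initial conformer. On the barrier the forecaster offered 17.0 kcal/mol, which is 2.1 kcal/mol too high. The second minimum sits 3.8 kcal/mol below the first. For end minus start the forecast came to 3.0 kcal/mol, 6.8 kcal/mol too high.

Geometry next. C5-N3 is 2.26 Å at the saddle and 1.52 Å in the second minimum. The guess of 1.95 Å for C5-N3 at the transition state lay 0.31 Å too short. At the transition state Au2-C5 comes to 2.73 Å; it is 2.23 Å in the first minimum and 3.06 Å in the second minimum. The guess for Au2-C5 at the saddle point, 2.80 Å, ended up 0.07 Å too long. Last, the other bonds and angles around the metal. Au2-C1 comes to 2.08 Å at the transition state, against 2.23 Å in the first minimum and 2.04 Å in the second minimum. In the first minimum C1-C5 is 1.23 Å, at the saddle point 1.26 Å, in the second minimum 1.33 Å. The angle Au2-C1-C5 is 74° in the first minimum, 107° in the transition state and 129° in the second minimum. The angle C4-Au2-C1 is 176° both at the transition state and in the second minimum.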